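We start with what sits on the board, `CC[CH2:3][C:2](=O)[N-:5][Cl:4]>>CC[CH2:3][N:5]=[C:2]=O.[Cl-:4]`. N5 carries the formal negative charge and also Cl4. C2 is the carbonyl carbon, bonded to its oxygen, to N5 and to C3, the methylene end of a propyl chain. So C3 and N5 are both neighbours of C2 and stand one atom apart. On the right, C3 sits on N5, C2 carries two double bonds and chloride stands alone. Reading the two sides against each other, C3-N5 forms, C3-C2 breaks and N5-Cl4 breaks, while C2-N5 rises to a double bond. The step drawn here, read from left to right, is a Hofmann rearrangement of an N-haloamide anion to an isocyanate and a halide ion.

How high should the climb be? The forecaster reasoned that the propyl chain is a simple primary alkyl group with no special help to offer in migrating. The forecaster judged chloride a reasonable but not excellent leaving group. The forecaster assumed that the medium would stabilise the departing chloride and that this would ease the barrier. The forecaster pictured the negative charge spreading over N5, the carbonyl oxygen and the departing chlorine at the saddle point. The forecaster inferred the height of the barrier from these points. The forecaster reasoned that losing a weak nitrogen-chlorine bond and a carbon-carbon single bond would be repaid by a strong carbon-nitrogen bond and the very stable cumulated unit. It expected the charge to end on a solvated chloride ion and the step to run strongly downhill.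

Now we want energies, and we should fix their frame on the board. What follows is electronic energy at ωB97M-V/def2-TZVP on geometries from B3LYP-D3(BJ)/ma-def2-SVP (with p functions on hydrogen) in a conductor-like polarizable continuum model of water wherever nothing else is named, with each barrier counted from the reactant at its lowest located minimum; the geometries were optimised in that medium too. The calculation gives the saddle point a barrier of 21.2 kcal/mol in electronic energy above the reactant at its lowest located minimum at ωB97M-V/def2-TZVP//B3LYP-D3(BJ)/ma-def2-SVP (with p functions on hydrogen) in a conductor-like polarizable continuum model of water. The blind forecast of 25.0 kcal/mol for the barrier in electronic energy above the reactant at its lowest located minimum at ωB97M-V/def2-TZVP//B3LYP-D3(BJ)/ma-def2-SVP (with p functions on hydrogen) in a conductor-like polarizable continuum model of water lies 3.8 kcal/mol over the calculated value.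

Let us walk along the kinds of energy, beginning from that bare electronic value. Zero-point energy comes next, at a barrier of 19.3 kcal/mol in electronic energy with zero-point energy above the reactant at its lowest located minimum at ωB97M-V/def2-TZVP//B3LYP-D3(BJ)/ma-def2-SVP (with p functions on hydrogen) in a conductor-like polarizable continuum model of water. Enthalpy takes us to a barrier of 19.7 kcal/mol in enthalpy above the reactant at its lowest located minimum at ωB97M-V/def2-TZVP//B3LYP-D3(BJ)/ma-def2-SVP (with p functions on hydrogen) in a conductor-like polarizable continuum model of water. Free energy brings us to a barrier of 18.6 kcal/mol in free energy (harmonic, 1 atm) above the reactant at its lowest located minimum at ωB97M-V/def2-TZVP//B3LYP-D3(BJ)/ma-def2-SVP (with p functions on hydrogen) in a conductor-like polarizable continuum model of water. Treating the low modes after Grimme gives a barrier of 18.7 kcal/mol in free energy (low modes after Grimme, 1 atm) above the reactant at its lowest located minimum at ωB97M-V/def2-TZVP//B3LYP-D3(BJ)/ma-def2-SVP (with p functions on hydrogen) in a conductor-like polarizable continuum model of water. The standard state of a free energy names the pressure or concentration at which each dissolved species is taken to stand, and the free energy is referred to that state. The molar standard state gives a barrier of 18.6 kcal/mol in free energy (harmonic, 1 M) above the reactant at its lowest located minimum at ωB97M-V/def2-TZVP//B3LYP-D3(BJ)/ma-def2-SVP (with p functions on hydrogen) in a conductor-like polarizable continuum model of water. With the Grimme treatment it gives a barrier of 18.7 kcal/mol in free energy (low modes after Grimme, 1 M) above the reactant at its lowest located minimum at ωB97M-V/def2-TZVP//B3LYP-D3(BJ)/ma-def2-SVP (with p functions on hydrogen) in a conductor-like polarizable continuum model of water.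

All of these count from the reactant at its lowest located minimum. The path also has a minimum at its reactant end, a starting point of its own. Counted from there, we have a barrier of 20.7 kcal/mol in electronic energy above the minimum at the reactant end of the path at ωB97M-V/def2-TZVP//B3LYP-D3(BJ)/ma-def2-SVP (with p functions on hydrogen) in a conductor-like polarizable continuum model of water.

Where does the step lead? The calculation finds a reaction energy in electronic energy between the minima at the two ends of the path at ωB97M-V/def2-TZVP//B3LYP-D3(BJ)/ma-def2-SVP (with p functions on hydrogen) in a conductor-like polarizable continuum model of water that comes to -38.5 kcal/mol. We also have a reaction energy in electronic energy between the minima at the two ends of the path at B3LYP-D3(BJ)/ma-def2-SVP (with p functions on hydrogen) in a conductor-like polarizable continuum model of water that comes to -45.9 kcal/mol. The board then carries a reaction energy in electronic energy between the separate, relaxed molecules of the two sides at ωB97M-V/def2-TZVP//B3LYP-D3(BJ)/ma-def2-SVP (with p functions on hydrogen) in a conductor-like polarizable continuum model of water that comes to -35.4 kcal/mol. The blind forecast of -35.0 kcal/mol for the reaction energy in electronic energy between the separate, relaxed molecules of the two sides at ωB97M-V/def2-TZVP//B3LYP-D3(BJ)/ma-def2-SVP (with p functions on hydrogen) in a conductor-like polarizable continuum model of water lies 0.4 kcal/mol over the calculated value and counts as a hit.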